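On seeing the structures, the forecaster thought of a cyclopropane opening joined to a shift of nitrogen between neighbouring carbons. The reactant `[H]/N=C\[C:7]1([NH:4]C)[CH2:1][CH:9]1N` holds a three-membered ring of C7, C1 and C9. C7 bears the methylamino nitrogen N4 and the imine carbon. C9 bears a primary amino group, and C1 is a methylene group. In the product `[H]/N=C\[C:7](=[CH2:1])[CH:9](N)[NH:4]C` the ring is gone. The drawn change is this: C9-C1 breaks, N4-C7 breaks, C9-N4 forms, and C7-C1 rises to a double bond. The four reacting atoms C7, C1, C9 and N4 make up a ring of four atoms at the transition state.

The forecaster reasoned that stretching the ring bond would build positive character at C9 and negative character at C1. It reasoned that the amino group on C9 would support the positive end by its lone pair. The negative end was mistakenly thought to spread through C7 into the imine, though C7 is saturated in the reactant and blocks that conjugation. C9 should then be the place to receive the migrating nitrogen, and N4 was expected to bridge C7 and C9 at the transition state. The forecaster pictured a nitrogen shared roughly evenly between its two carbons, with the breaking contact expected to be somewhat the shorter of the two. On the barrier, the forecaster argued that two bonds would have to be given up to a great extent while only one new bond was forming. It reasoned that the ring would have to distort before the bridge could help, so that the barrier should exceed that of a plain ring opening. The forecaster judged that a nitrogen near the middle and a moderate release of energy would put the transition state in a central position.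

The geometry of the saddle point comes next. The calculation gives 2.35 Å for C9-C1 and 1.80 Å for N4-C7 and 2.23 Å for C9-N4 at the transition state. For the nitrogen and its two carbon neighbours, C9-N4 at the transition state, 2.23 Å, is longer than N4-C7, 1.80 Å. The distances say where the atoms stand; how much bonding remains between them is a separate question, and here bond orders are Wiberg bond orders in the IAO basis and charges are IAO charges, at B3LYP-D3(BJ)/def2-SVP on the data set's geometries. The calculation finds C9-C1 with a bond order of 0.15 at the transition state, N4-C7 with a bond order of 0.53 and C9-N4 with a bond order of 0.26. The ring bond that is kept appears as C7-C1 with a bond order of 1.30. On how far each breaking bond has come: C9-C1 stands at 85% of its change in bond order, and N4-C7 stands at 48% of its change in bond order. For the new bond, C9-N4 stands at 24% of its change in bond order. Over the set, the three forming and breaking bonds have made 52% of their change in bond order on average. The charges on the two carbons of the opened ring bond come out as 0.12 e on C9 and -0.52 e on C1.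

The remaining question is how high the saddle point stands. For what comes next, energies are given in electronic energy at B3LYP-D3/TZVP in the gas phase, unless something else is named, and a barrier is counted from the reactant as the data set optimised it on its own. Bond orders and charges are ours, at B3LYP-D3(BJ)/def2-SVP on the geometries of the RGD1 data set; the energies are that set's own, at B3LYP-D3/TZVP; the set assigned the saddle point to this reaction with a trained classifier, and it reports no path followed from it at a DFT level. The data set lists this step in the opposite direction: the side told here as the reactant is the one that it lists as the product, and the barrier told here is counted from the data set's own energies of the saddle point and of that side. The calculation gives a 59.6 kcal/mol barrier in electronic energy at B3LYP-D3/TZVP in the gas phase (above the reactant as the data set optimised it on its own). Between the two sides it gives a reaction energy of -14.2 kcal/mol in electronic energy at B3LYP-D3/TZVP in the gas phase (between the molecules of the two sides, each as the data set optimised it on its own). The way back has a reverse barrier of 73.9 kcal/mol in electronic energy at B3LYP-D3/TZVP in the gas phase (above the product as the data set optimised it on its own).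

The verdicts can now be taken item by item. On the height of the saddle point: the blind forecast of 40.0 kcal/mol for the barrier in electronic energy at B3LYP-D3/TZVP in the gas phase (above the reactant as the data set optimised it on its own) was 19.6 kcal/mol too low. On the bond from nitrogen to its old carbon: the blind forecast of 1.90 Å for N4-C7 at the transition state was 0.10 Å too long, which counts as a hit. On the bond from nitrogen to its new carbon: the forecast of 2.05 Å for C9-N4 was 0.18 Å too short. On the position of the saddle point between the two sides: the blind forecast that the transition state would be central holds: the transition state is central.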